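Start with what sits where in `C[C@@H:5]1[S:1][CH:8]=[C:6]1c1c(F)c(F)c(F)c(F)c1F>>C/[CH:5]=[C:6](\c1c(F)c(F)c(F)c(F)c1F)[CH:8]=[S:1]`. The ring on the left has four members: one sulfur and three carbons. C5 carries a methyl group and a hydrogen, and it is bonded to S1 and to C6. C6 carries a pentafluorophenyl ring and is joined by a double bond to C8. C8 carries one hydrogen and is bonded to S1. So S1 has the methyl-bearing carbon on one side and the carbon with one hydrogen on the other.

On the right the ring is open. S1-C5 breaks. S1-C8 rises to a double bond, C6-C5 rises to a double bond, and C8-C6 drops to a single bond. The pentafluorophenyl ring stays on C6, and the methyl group stays on C5.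

The step drawn here, read from left to right, is a four-electron ring opening of a 2H-thiete.

Anyone planning to make this ring wants three answers. How high is the climb from the ring to the saddle point? How much does that figure move with the kind of energy quoted, and with the method behind it? And where does the open chain end up relative to the ring?

Here the level is ωB97M-V/def2-TZVP//B3LYP-D3(BJ)/def2-SVP in the gas phase, energies are told in electronic energy and a barrier is measured from the reactant at its lowest located minimum, save where something else is named. The ring opening comes with a 28.2 kcal/mol barrier above the reactant at its lowest located minimum, in electronic energy at ωB97M-V/def2-TZVP//B3LYP-D3(BJ)/def2-SVP in the gas phase.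

That is the bare figure, and the same saddle point can be quoted in other ways. One step on, it carries a 26.8 kcal/mol barrier above the reactant at its lowest located minimum, in electronic energy with zero-point energy at ωB97M-V/def2-TZVP//B3LYP-D3(BJ)/def2-SVP in the gas phase. Next in line comes a 26.8 kcal/mol barrier above the reactant at its lowest located minimum, in enthalpy at ωB97M-V/def2-TZVP//B3LYP-D3(BJ)/def2-SVP in the gas phase.

The free energy of activation is the free-energy difference between the saddle point and the starting minimum, the quantity that enters the rate of a step. For this ring the calculation arrives at a 26.6 kcal/mol barrier above the reactant at its lowest located minimum, in free energy (harmonic, 1 atm) at ωB97M-V/def2-TZVP//B3LYP-D3(BJ)/def2-SVP in the gas phase. The low modes get their own treatment in a 26.7 kcal/mol barrier above the reactant at its lowest located minimum, in free energy (low modes after Grimme, 1 atm) at ωB97M-V/def2-TZVP//B3LYP-D3(BJ)/def2-SVP in the gas phase. The other standard state brings a 26.6 kcal/mol barrier above the reactant at its lowest located minimum, in free energy (harmonic, 1 M) at ωB97M-V/def2-TZVP//B3LYP-D3(BJ)/def2-SVP in the gas phase. With both changes in place, the ring opening has a 26.7 kcal/mol barrier above the reactant at its lowest located minimum, in free energy (low modes after Grimme, 1 M) at ωB97M-V/def2-TZVP//B3LYP-D3(BJ)/def2-SVP in the gas phase. Seen from the level that produced the geometries, at B3LYP-D3(BJ)/def2-SVP in the gas phase, free energy (harmonic, 1 atm) in place of electronic energy lowers the barrier, counted from the reactant at its lowest located minimum, by 1.6 kcal/mol.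

Now hold the geometries still and swap the method. One set of structures, the saddle point and the minima on both sides as optimised at B3LYP-D3(BJ)/def2-SVP, gives a barrier in electronic energy above the reactant at its lowest located minimum in the gas phase of 22.7 kcal/mol at B3LYP-D3(BJ)/def2-SVP, 22.6 kcal/mol at B3LYP/6-31G(d), 26.5 kcal/mol at PBE0-D3(BJ)/def2-SVP, 27.1 kcal/mol at PBE0-D3(BJ)/def2-TZVP and 28.2 kcal/mol at ωB97M-V/def2-TZVP. On the first comparison, set against B3LYP-D3(BJ)/def2-SVP, B3LYP/6-31G(d)//B3LYP-D3(BJ)/def2-SVP moves the barrier, counted from the reactant at its lowest located minimum, by 0.1 kcal/mol: the two values count as about the same; both barriers are in electronic energy in the gas phase. On the second, set against B3LYP-D3(BJ)/def2-SVP, PBE0-D3(BJ)/def2-SVP//B3LYP-D3(BJ)/def2-SVP raises the barrier, counted from the reactant at its lowest located minimum, by 3.8 kcal/mol; both barriers are in electronic energy in the gas phase. On the third, set against B3LYP-D3(BJ)/def2-SVP, PBE0-D3(BJ)/def2-TZVP//B3LYP-D3(BJ)/def2-SVP raises the barrier, counted from the reactant at its lowest located minimum, by 4.4 kcal/mol; both barriers are in electronic energy in the gas phase.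

That leaves where the step leads: the product `C/C=C(/C=S)c1c(F)c(F)c(F)c(F)c1F` is an open chain with a carbon-sulfur double bond at one end and the methyl group at the other. The step has a reaction energy that comes to -1.6 kcal/mol between the minima at the two ends of the path, in electronic energy at B3LYP-D3(BJ)/def2-SVP in the gas phase. The same step shows a reaction energy that comes to 1.8 kcal/mol between the minima at the two ends of the path, in electronic energy at ωB97M-V/def2-TZVP//B3LYP-D3(BJ)/def2-SVP in the gas phase.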